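Start with the groups at the reacting carbons in `C[CH:5]([CH:2]=O)/[C:6](N)=[CH:7]/O>>C[CH:5]1[CH:7](O)[C:6]1(N)[CH:2]=O`: C6 carries an amino group and is double-bonded to C7, C7 carries a hydroxyl group and a hydrogen, and C5, the neighbour of C6, carries a methyl group, a hydrogen and the formyl group whose carbon is C2. Sorted by what happens to the bonds, this step stands with steps that start from one molecule, from a public data set, recomputed at one level, in which likewise two carbon-carbon bonds form, a carbon-carbon bond breaks and a carbon-carbon double bond becomes a single bond. Of a structure only the changing bonds, and which of them have an atom in common, decide on membership; 10 non-hydrogen atoms is the largest member's size.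

The backbone of the reactant `C[CH:5]([CH:2]=O)/[C:6](N)=[CH:7]/O` is an open chain of four carbons, running C2, C5, C6, C7, and the molecule holds no ring. At the formyl carbon, C5-C2 breaks and C6-C2 forms. Across the chain, C5-C7 forms, and C6-C7 drops to a single bond. At the saddle point the reacting atoms form a ring of four atoms.

The product `C[CH:5]1[CH:7](O)[C:6]1(N)[CH:2]=O` is new in its three-membered carbon ring of C5, C6 and C7. C6 now bears the amino and formyl groups, C7 the hydroxyl group and a hydrogen, and C5 the methyl group and a hydrogen.

The two barriers told here count from the minimum at the reactant end of the path; in this class one molecule passes through the saddle point; all at B3LYP-D3(BJ)/def2-SVP in the gas phase, the geometries and harmonic frequencies too. No vibration is ever at rest; what all of them keep at absolute zero is the zero-point energy, and its change enters the barrier. This step's barrier goes from 62.7 kcal/mol in electronic energy to 61.3 kcal/mol with zero-point energy: by -1.4 kcal/mol. The class is counted over 257 steps: their median correction is -2.0 kcal/mol, and four in five of them fall between -3.1 kcal/mol and -1.3 kcal/mol; the step told here lies inside that range. An estimate for a further step of the class: its electronic barrier with 2.0 kcal/mol taken off, give or take 1.1 kcal/mol; at least four counted steps in five bear that out. On this step the rule predicts 60.7 kcal/mol, the calculation finds 61.3 kcal/mol, 0.6 kcal/mol away, inside the margin.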